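The question is what barrier the step `C[CH:5](C)[C:2]1([Se@@:7](C)=[O:8])CCCC1>>C[C:5](C)=[C:2]1CCCC1.C[Se:7][OH:8]` has, and what to allow for on a next step of its class.

The reactant `C[CH:5](C)[C:2]1([Se@@:7](C)=[O:8])CCCC1` contains a five-membered carbon ring in which one ring carbon, C2, bears two substituents. One is an isopropyl group joined through its central carbon, C5, which carries two methyl groups and the hydrogen H5. The other is a selenium atom, Se7, which carries a methyl group and a doubly bonded oxygen, O8.

The step drawn here, read from left to right, is a selenoxide syn elimination.

Two bonds break, H5-C5 and C2-Se7, and one forms, H5-O8. The hydrogen that moves stands on C5, next to C2, and the oxygen that takes it is bonded to Se7, the atom that C2 loses. Se7-O8 drops to a single bond, and C5-C2 rises to a double bond, which is what is new in the hydrocarbon product `C[C:5](C)=[C:2]1CCCC1`. In the second product `C[Se:7][OH:8]`, O8 now bears the former H5.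

Counted from the reactant at its lowest located minimum: electronic energies, gas phase, geometries from B3LYP-D3(BJ)/def2-SVP throughout.

The barrier of this step: 17.7 kcal/mol at B3LYP-D3(BJ)/def2-SVP; 19.8 kcal/mol at B3LYP-D3(BJ)/def2-TZVP; the move, +2.1 kcal/mol.

In its class the 151 steps computed alike have a median move of +2.6 kcal/mol; eight of ten are found in the span from +1.6 kcal/mol to +3.2 kcal/mol: this step lies inside that span.

For a next step of this class computed alike: add the class's median to the barrier at B3LYP-D3(BJ)/def2-SVP and allow for 1.0 kcal/mol: in eight of ten or more of these steps the sum lay that near the barrier at B3LYP-D3(BJ)/def2-TZVP.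

With nothing added this step's barriers at B3LYP-D3(BJ)/def2-SVP and at B3LYP-D3(BJ)/def2-TZVP lie 2.1 kcal/mol apart; once the median is added the distance is 0.5 kcal/mol (the sum: 20.3 kcal/mol): within the allowance.

This step is itself among the 151 steps counted.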